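In `FC(F)(F)[C:8]#[N+:5][S-:1].C[C:6](c1cccnc1)=[CH2:4]>>C[C@:6]1(c2cccnc2)[C:8](C(F)(F)F)=[N:5][S:1][CH2:4]1` the bonds to be made are C8-C6 and S1-C4, and the bonds to be reduced in order are C8-N5 and C6-C4. The step drawn here, read from left to right, is a 1,3-dipolar cycloaddition of a nitrile sulfide to an alkene. The nitrile sulfide `FC(F)(F)[C:8]#[N+:5][S-:1]` offers a chain of three reacting atoms: C8 carries the trifluoromethyl group and is triple-bonded to N5, N5 bears a formal positive charge, and S1, bonded to N5 alone, bears a formal negative charge. The alkene `C[C:6](c1cccnc1)=[CH2:4]` has its double bond between C6 and C4. C6 carries a methyl group and a pyridine ring, attached through a ring carbon one atom removed from the ring nitrogen; C4 is a methylene end with two hydrogens. Two bonds form: C8-C6 joins the carbon end of the nitrile sulfide to the substituted alkene carbon, and S1-C4 joins its sulfur end to the methylene end. The triple bond C8-N5 drops to a double bond, and the double bond C6-C4 drops to a single bond. Every pair of atoms bonded in the reactants stays bonded in the product, so nothing is severed outright. The product `C[C@:6]1(c2cccnc2)[C:8](C(F)(F)F)=[N:5][S:1][CH2:4]1` holds a new ring of five atoms, closed through C6, C8, N5, S1 and C4. C6 now bears four carbon substituents, C8 keeps the trifluoromethyl group, S1 links N5 to C4, and the formal charges on N5 and S1 are gone. Gas phase, electronic energies, barriers from the complex of the two partners; the geometries come from B3LYP-D3(BJ)/def2-SVP. From the separated molecules this step's barrier at M06-2X/def2-TZVP reads 7.7 kcal/mol; they first bind to a complex 5.7 kcal/mol below them, and from that complex the barriers here are counted. 13.4 kcal/mol at M06-2X/def2-TZVP, 12.1 kcal/mol at ωB97M-V/def2-TZVP: this step's barrier moves by -1.3 kcal/mol between the two. Over 667 steps of the class, computed alike, that change has a median of -0.9 kcal/mol; its middle eight tenths run from -1.5 kcal/mol to -0.3 kcal/mol: this step lies inside that span. Add the class's median to a barrier at M06-2X/def2-TZVP: in eight of ten or more of these steps the sum lay within 0.6 kcal/mol of the barrier at ωB97M-V/def2-TZVP; on a next step of the class allow for as much. For this step too the sum came within the allowance: 12.5 kcal/mol, 0.4 kcal/mol from its barrier at ωB97M-V/def2-TZVP; taken as it is, the barrier at M06-2X/def2-TZVP misses that at ωB97M-V/def2-TZVP by 1.3 kcal/mol; this step is one of the 667 steps counted.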